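`C[C@:2](c1ccccc1)([CH2:3][CH:5]=[CH2:8])[CH:4]=[CH2:1]>>C/[C:2](c1ccccc1)=[CH:4]\[CH2:1][CH2:8][CH:5]=[CH2:3]`

`C[C@:2](O)([CH2:3][CH:5]=[CH2:8])[CH:4]=[CH2:1]>>C/[C:2](O)=[CH:4]\[CH2:1][CH2:8][CH:5]=[CH2:3]`

Each of the two reactions drawn here, read from left to right, is a Cope rearrangement.

The single change between the two structures is one group on C2: the phenyl member has a phenyl ring there, the hydroxy member a hydroxy group. The rest of the drawing is shared. C2 also carries a methyl group and two carbon arms. One arm is a vinyl group, C4 double-bonded to C1. The other is an allyl group, with C3 joined to C5 and C5 double-bonded to C8. Note to self: read each reactant as a diene along the chain C1, C4, C2, C3, C5, C8.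

In both reactions, C8-C1 forms between the chain ends and C3-C2 breaks in the middle. C4-C1 and C8-C5 each drop to a single bond. C2-C4 and C5-C3 each rise to a double bond. The varied group sits directly on a reacting atom: C2 is one end of the breaking bond and one end of a new double bond. The group stays on C2 throughout.

Each product has methyl and the varied group on C2, with a chain running from C4 through C1 and C8 to C5, which ends in a terminal alkene at C3. The phenyl member gives a phenyl-substituted diene. The hydroxy member gives an enol, with its hydroxy group on the double-bonded C2.

All barriers here are electronic energies from one level, B3LYP-D3(BJ)/def2-SVP; two barriers that lie 1.0 kcal/mol or less apart count as too close to call; the two barriers have the same kind of zero: the reactant at its lowest located minimum; no structure is optimised anew in the solvent model: the geometries are the gas-phase ones.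

The phenyl member comes to a barrier of 29.9 kcal/mol in the gas phase, the hydroxy member to one of 32.3 kcal/mol, a gap of 2.4 kcal/mol with the phenyl member as the lower.

In a conductor-like polarizable continuum model of toluene the calculation gives 29.7 kcal/mol for the phenyl member and 31.8 kcal/mol for the hydroxy member; the phenyl member's is the lower by 2.1 kcal/mol.

Going from the gas phase to the conductor-like model of toluene, the barrier of the phenyl member moves by -0.2 kcal/mol, that of the hydroxy member by -0.5 kcal/mol; the gap between the two, counted as the hydroxy member's barrier less the phenyl member's, changes from +2.4 kcal/mol to +2.1 kcal/mol, by 0.3 kcal/mol.

Over 254 counted pairs, made of 197 reactions of this class, a gap moves by 0.1 kcal/mol in the median where a barrier moves by 0.1 kcal/mol (sizes alone), and by 0.3 kcal/mol or less in eight pairs of ten; counted over the 154 pairs whose gap is called in the gas phase: the same order in the conductor-like model of toluene in 150, the other order in none, too close to call in 4; this pair is one of those counted.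

For a further pair of this class, what the gap is in the gas phase serves as the estimate in the conductor-like model of toluene, and eight of ten stay within 0.3 kcal/mol of that; a barrier by itself moves by 0.1 kcal/mol in the median, no further than a gap (0.1 kcal/mol); what is counted is what the change of medium does to a pair's gap, not the error of the continuum model.

Worked on this pair: a move of 0.3 kcal/mol, within the allowance of 0.3 kcal/mol; and the order stands: the lower barrier is the phenyl member's in the gas phase and in the conductor-like model of toluene.

How often such an estimate holds was counted on some computed cases of the class; for further cases it may hold less often.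

For steps of this kind the more reliable ωB97M-V/def2-TZVP puts the gas-phase barrier about 7 kcal/mol higher than B3LYP-D3(BJ)/def2-SVP does.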